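The forecaster could see the structures, the bonds that change and the question put to it. It could see no number of the calculation. The reaction as drawn is `COC(=O)C[C:9]#[N+:3][S-:2].CO[C:7](C)=[CH2:8]>>COC(=O)C[C:9]1=[N:3][S:2][C@@:7](C)(OC)[CH2:8]1`.

As drawn, from left to right, this step is a 1,3-dipolar cycloaddition of a nitrile sulfide to an alkene.

Partner A is `COC(=O)C[C:9]#[N+:3][S-:2]`, which bears S2, N3 and C9, and partner B is `[CH2:8]=[C:7](C)OC`, which bears C7 and C8.

What can be read off the drawing? In partner A, C9 is joined to N3 by a triple bond, N3 carries a formal plus charge, and S2 carries a formal minus charge. C9 also bears a methylene group that leads on to the ester group. In partner B, C7 bears a methyl group and a methoxy group, and a double bond joins it to the terminal methylene carbon C8. Two bonds form, C9-C8 and S2-C7. C8-C7 drops to a single bond, and C9-N3 goes from the triple bond of the left side to the double bond of the right side. The product holds a five-membered ring.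

Which end should attack which? The forecaster reasoned that C9 would be the electrophilic end of partner A, helped by the inductive pull of the ester-bearing methylene group. It reasoned that the methoxy oxygen on C7 would push density onto C8, which would make C8 the nucleophilic end. It concluded that C8 attacking C9 would be a good polarity match.

How high should the barrier be? The forecaster judged that partner A would be a reactive, unstable molecule, so the barrier should be low. It thought that the two groups on C7 would stabilize developing positive character there.

How long should the forming bonds be? The forecaster expected C9-C8 to be partly formed but still long at the transition state. It expected S2-C7 to be quite long as well, given the large radius of sulfur and a sulfur end that should lag.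

Where on the path should the transition state lie? The forecaster concluded that a low barrier, a strongly exothermic ring closure and long forming bonds would place the transition state early.

Now to the calculation, and to the distances between the reacting atoms. The optimised saddle point has a single imaginary frequency of 340i cm-1. C9-C8 makes up 86% of the stretching of the two forming bonds in the imaginary mode, and S2-C7 makes up 14% of the stretching of the two forming bonds in the imaginary mode. The yardstick for the distances lies in the ring: C9-C8 measuring 1.51 Å at the product end of the path, with S2-C7 measuring 1.90 Å. The saddle point itself has C9-C8 measuring 2.17 Å at the transition state. The forecast of 2.20 Å for C9-C8 was 0.03 Å too long, which counts as a hit. At the sulfur end, the same structure has S2-C7 measuring 3.16 Å. The forecast of 2.65 Å for S2-C7 was 0.51 Å too short.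

What does it cost to reach that structure? Barriers are counted from the separated molecules; unless something else is named they are given in electronic energy, in the gas phase, at ωB97M-V/def2-TZVP//B3LYP-D3(BJ)/def2-SVP. The first energies below come from the geometry level itself, where the climb can be split into its parts. The 14.1 kcal/mol of electronic energy to distort partner A, the 5.4 kcal/mol of electronic energy to distort partner B and the electronic interaction energy of -17.0 kcal/mol between them add up to the barrier of 2.5 kcal/mol in electronic energy above the separated molecules at B3LYP-D3(BJ)/def2-SVP in the gas phase. Of the two partners, the electronic distortion energy of partner B at B3LYP-D3(BJ)/def2-SVP in the gas phase, 5.4 kcal/mol, is smaller than that of partner A, 14.1 kcal/mol. For the whole step, the calculation gives a reaction energy of -51.9 kcal/mol in electronic energy between the separate, relaxed molecules of the two sides at ωB97M-V/def2-TZVP//B3LYP-D3(BJ)/def2-SVP in the gas phase.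

What does a surrounding continuum do to the climb? Going from the gas phase to the SMD (solvation model based on density) continuum model of acetonitrile at B3LYP-D3(BJ)/def2-SVP, in electronic energy, raises the barrier, counted from the separated molecules, by 3.0 kcal/mol. Going from the gas phase to the SMD (solvation model based on density) continuum model of toluene at B3LYP-D3(BJ)/def2-SVP, in electronic energy, raises the barrier, counted from the separated molecules, by 2.3 kcal/mol.

How high is the barrier across the methods? Keeping the structures of the saddle point and of the minima on both sides as B3LYP-D3(BJ)/def2-SVP gave them, the barrier in electronic energy above the separated molecules in the gas phase is 2.5 kcal/mol at B3LYP-D3(BJ)/def2-SVP, 2.4 kcal/mol at B3LYP-D3(BJ)/6-31G(d), 6.4 kcal/mol at B3LYP-D3(BJ)/def2-TZVP, 6.3 kcal/mol at M06-2X/6-31G(d) and 8.8 kcal/mol at ωB97M-V/def2-TZVP. The blind forecast of 9.5 kcal/mol for the barrier in electronic energy above the separated molecules at ωB97M-V/def2-TZVP//B3LYP-D3(BJ)/def2-SVP in the gas phase was 0.7 kcal/mol too high, which counts as a hit.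

One question remains: how far along the path does the saddle point stand? Bond orders are Wiberg bond orders in the IAO basis and charges are IAO charges, at B3LYP-D3(BJ)/def2-SVP. The bond order of C9-C8 at the transition state, 0.31, is larger than that of S2-C7, 0.14. The carbon-nitrogen and carbon-carbon multiple bonds show a bond order of 2.19 for C9-N3 at the transition state and a bond order of 1.53 for C8-C7. Between the partners, partner A has taken up 0.14 e of charge at the transition state, and partner B has given up 0.14 e of charge at the transition state. Along the path the bonds change in one stage. C9-C8 stands at 31% of its change in bond order at the transition state, while S2-C7 stands at 15% of its change in bond order. The two forming bonds have made 23% of their change in bond order on average. The blind forecast that the transition state would be early holds: this is an early transition state.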